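How far along its path does the saddle point of this step lie, and does that go with the other steps of its kind?

Begin with the groups that sit on the reacting atoms, and read them straight off the drawing: `C/[N+:6]([CH2-:9])=[CH:2]\C#N.CN(C)[CH:5]=[CH2:7]>>CN(C)[C@@H:5]1[C@H:2](C#N)[N:6](C)[CH2:9][CH2:7]1`.

The step drawn here, read from left to right, is a 1,3-dipolar cycloaddition of an azomethine ylide to an alkene.

The azomethine ylide is `C/[N+:6]([CH2-:9])=[CH:2]\C#N`. Its reacting atoms are C2, N6 and C9. C2 carries one hydrogen and a cyano group. N6, next to it, carries a methyl group and the formal positive charge, and it is joined to C2 by a double bond. C9 is a methylene end, with two hydrogens and the formal negative charge, joined to N6 by a single bond.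

The alkene is `CN(C)[CH:5]=[CH2:7]`. Its reacting atoms are C5 and C7, linked by the double bond. C5 carries one hydrogen and a dimethylamino group, whose nitrogen bears two methyl groups. C7 is a methylene end with two hydrogens and nothing else on it.

Now read across the arrow. The new bond C2-C5 forms between the carbon that bears the cyano group and the carbon that bears the dimethylamino group. The new bond C9-C7 forms between the two methylene ends. C5-C7 drops to a single bond.

The product is `CN(C)[C@@H:5]1[C@H:2](C#N)[N:6](C)[CH2:9][CH2:7]1`. It is a saturated five-membered ring of four carbons and one nitrogen. The cyano group and the dimethylamino group now stand on neighbouring ring carbons, C2 and C5, and each of these two carbons is drawn with a defined configuration. C9 and C7 are now methylene groups bonded to each other, linking N6 to C5. N6 keeps its methyl group, stands with three single bonds, to C2, to C9 and to that methyl group, and carries no formal charge. C9 carries no formal charge either.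

The path at issue runs through the endo transition state, and it was followed from that saddle point down to both ends.

How far a bond has come means the share that it has made of its change in Wiberg bond order between the path's two ends; energies are electronic, at B3LYP-D3(BJ)/def2-SVP, in the gas phase, counted from the complex of the two partners.

The barrier comes to 6.9 kcal/mol, the reaction energy to -36.4 kcal/mol.

The saddle point has C2-C5 at 2.82 Å (bond order 0.17) and C9-C7 at 2.16 Å (bond order 0.40).

29%: so far, on the mean, the two forming bonds have come at the saddle point; over 258 steps of the class, computed alike, the median is 27%, and the middle eight tenths run from 20% to 30%: this step lies at the upper edge of that span.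

These steps split at their median reaction energy, -43.0 kcal/mol: the more downhill half has its saddle points at a median of 26%, the other half at 27%: in this class the two halves do not part clearly; this step is of the less downhill half.

Over 87 classes computed alike the classes' saddle points lie at a median of 27% in the most downhill third of the classes, by their median reaction energies (-107.9 kcal/mol to -31.5 kcal/mol), of 39% in the middle third and of 51% in the third at the uphill end (-9.5 kcal/mol to +39.7 kcal/mol); this step's class, at -43.0 kcal/mol, stands in the first third; for related steps textbooks know this direction, the more downhill the earlier the saddle point, as the Hammond postulate. For steps of this kind the more reliable ωB97M-V/def2-TZVP puts the reaction energy about 9 kcal/mol lower than B3LYP-D3(BJ)/def2-SVP does, which would make it about -45 kcal/mol for this step. At ωB97M-V/def2-TZVP the median reaction energy for this step's class would be about -52 kcal/mol in place of -43.0 kcal/mol.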